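Which bonds change in the step `c1cc([C:8]2=[CH:1]CCC[C@H:6]2[N:5]=[N+:2]=[N-:9])ccn1>>c1cc([C:8]2=[CH:6]CCC[C@@H:1]2[N:9]=[N+:2]=[N-:5])ccn1`, and where does its barrier stand in its class?

N9-C1 has to form and N5-C6 has to break. As drawn, from left to right, this step is a [3,3]-sigmatropic shift of an allylic azide (Winstein rearrangement). The two sides of this step are mirror images of one molecule, which a drawing without stereo marks does not show: the step is degenerate.

The reactant is a ring of six carbon atoms that holds one double bond. In the reactant that double bond joins C8 and C1. C8 carries no hydrogen; its substituent is a pyridine ring, attached through the ring carbon opposite the pyridine nitrogen. C1 carries one hydrogen, and a chain of three methylene groups links it to C6. C6 is the stereocentre of the reactant: it bears one hydrogen, is bonded to C8, and holds the azide through N5. The azide is the chain N5, N2, N9, drawn with two double bonds, a formal positive charge on N2 and a formal negative charge on N9. The reacting atoms form one unbroken line, C1, C8, C6, N5, N2, N9, with C1 and N9 at its two ends. In the product, N9 is the nitrogen bonded to carbon, here to C1, and N5 is the chain end with the formal negative charge. C8-C1 drops to a single bond and C6-C8 rises to a double bond. C1 is the stereocentre of the product, with one hydrogen, and C6 is a ring alkene carbon with one hydrogen.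

Every structure stays as optimised in the gas phase; a solvent model changes the energy alone; barriers are heights above the reactant at its lowest located minimum; all barriers rest on electronic energies from B3LYP-D3(BJ)/def2-SVP. This step's barrier is 24.0 kcal/mol in the gas phase and 22.1 kcal/mol in a conductor-like polarizable continuum model of acetonitrile, a shift of -1.9 kcal/mol with the change of medium. Taking the 140 counted steps of the class together, the median shift of the barrier is -1.7 kcal/mol; eight of ten lie between -2.6 kcal/mol and -0.7 kcal/mol; this step is not one of the counted; it lies within that span; like most steps that carry a note of their own, this step was left out of the count. Where a further step of this class comes in, its barrier in the gas phase less 1.7 kcal/mol stands for the one in the conductor-like model of acetonitrile, plus or minus 1.0 kcal/mol, the span's greatest distance from the median; that margin is on the change of medium alone; more than half of the median shift is margin here (1.0 kcal/mol of 1.7 kcal/mol): the direction carries to a further step, the size much less so. On the present step 24.0 kcal/mol less 1.7 kcal/mol comes out at 22.3 kcal/mol, and the calculation in the conductor-like model of acetonitrile has 22.1 kcal/mol, and that leaves 0.2 kcal/mol, inside the margin; had nothing been taken off, 1.9 kcal/mol would lie between the two.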